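The two bonds to look at in `N#C[C:9]1(C#N)[CH2:6][N:7]1c1cccc(C(F)(F)F)c1>>N#C[C-:9](C#N)[N+:7](c1cccc(C(F)(F)F)c1)=[CH2:6]` are C9-C6 and N7-C6. C9-C6 breaks, and N7-C6 rises to a double bond. The reactant is a three-membered ring holding one nitrogen and two carbons. The ring carbon with the two cyano groups is C9, the ring methylene is C6, and the ring nitrogen N7 carries a benzene ring with a trifluoromethyl group. In the drawn product the ring is open, N7 has a formal plus charge and C9 a formal minus charge. The step drawn here, read from left to right, is a ring opening of an aziridine to an azomethine ylide.

Before I plan around a barrier, I want to know what the number stands on. How high is the saddle point between these two structures? From where is that height counted? How far does it move when the energy method changes, and when a solvent enters? Where does the step end, relative to the reactant?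

What follows is electronic energy at ωB97M-V/def2-TZVP on geometries from B3LYP-D3(BJ)/def2-SVP in the gas phase wherever nothing else is named, with each barrier counted from the reactant at its lowest located minimum. For this ring opening the calculation finds a 33.1 kcal/mol barrier in electronic energy above the reactant at its lowest located minimum at ωB97M-V/def2-TZVP//B3LYP-D3(BJ)/def2-SVP in the gas phase.

Now the starting point. One molecule goes in, so the count needs no second partner. The path has its own minimum at the reactant end, and that minimum is a starting point as well. Counted from there, the step has a 33.1 kcal/mol barrier in electronic energy above the minimum at the reactant end of the path at ωB97M-V/def2-TZVP//B3LYP-D3(BJ)/def2-SVP in the gas phase.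

Next, how much of the number hangs on the method? Keeping the structures of the saddle point and of the minima on both sides as B3LYP-D3(BJ)/def2-SVP gave them, the barrier in electronic energy above the reactant at its lowest located minimum in the gas phase is 24.9 kcal/mol at B3LYP-D3(BJ)/def2-SVP, 26.0 kcal/mol at B3LYP/6-31G(d), 28.6 kcal/mol at PBE0-D3(BJ)/def2-SVP and 33.1 kcal/mol at ωB97M-V/def2-TZVP. Take the method that supplied the geometries as the reference. Set against B3LYP-D3(BJ)/def2-SVP, B3LYP/6-31G(d)//B3LYP-D3(BJ)/def2-SVP raises the barrier, counted from the reactant at its lowest located minimum, by 1.1 kcal/mol, both in electronic energy in the gas phase. Beside it, set against B3LYP-D3(BJ)/def2-SVP, PBE0-D3(BJ)/def2-SVP//B3LYP-D3(BJ)/def2-SVP raises the barrier, counted from the reactant at its lowest located minimum, by 3.7 kcal/mol, both in electronic energy in the gas phase.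

Then the solvent, which the calculation treats as a continuum, with two models for each of two solvents. Going from the gas phase to a conductor-like polarizable continuum model of acetonitrile at B3LYP-D3(BJ)/def2-SVP, in electronic energy, lowers the barrier, counted from the reactant at its lowest located minimum, by 2.1 kcal/mol. Next, going from the gas phase to the SMD (solvation model based on density) continuum model of acetonitrile at B3LYP-D3(BJ)/def2-SVP, in electronic energy, lowers the barrier, counted from the reactant at its lowest located minimum, by 2.0 kcal/mol. For the second solvent, going from the gas phase to a conductor-like polarizable continuum model of toluene at B3LYP-D3(BJ)/def2-SVP, in electronic energy, moves the barrier, counted from the reactant at its lowest located minimum, by 1.0 kcal/mol, which counts as about the same. Finally, going from the gas phase to the SMD (solvation model based on density) continuum model of toluene at B3LYP-D3(BJ)/def2-SVP, in electronic energy, lowers the barrier, counted from the reactant at its lowest located minimum, by 1.3 kcal/mol.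

Where does the open structure end up? The step has a reaction energy of 7.9 kcal/mol in electronic energy between the minima at the two ends of the path at ωB97M-V/def2-TZVP//B3LYP-D3(BJ)/def2-SVP in the gas phase. It also shows a reaction energy of -0.2 kcal/mol in electronic energy between the minima at the two ends of the path at B3LYP-D3(BJ)/def2-SVP in the gas phase.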